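`C[C:3](=[O:1])[N:9](C(F)F)[Si:6](C)(C)C>>C/[C:3]([O:1][Si:6](C)(C)C)=[N:9]\C(F)F`

`C[C:3](=[O:1])[N:9](c1ccco1)[Si:6](C)(C)C>>C/[C:3]([O:1][Si:6](C)(C)C)=[N:9]\c1ccco1`

Read from left to right, both reactions drawn here are of one class: each is a 1,3-shift of a silyl group from nitrogen to oxygen.

What stays the same in both is the acetamide core and the trimethylsilyl group on its nitrogen. Carbonyl carbon C3 carries a methyl group, the carbonyl oxygen O1 and the nitrogen N9. Si6, with its three methyl groups, is bonded to N9. In the difluoromethyl member and the 2-furyl member alike, Si6-O1 forms and Si6-N9 breaks. In the same step, C3-O1 drops to a single bond and N9-C3 rises to a double bond. The methyl group on C3 and the methyl groups on Si6 stay untouched.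

The one group changed is the remaining substituent on N9. In the difluoromethyl member it is a carbon bearing two fluorines and one hydrogen. The 2-furyl group is a furan ring of five atoms, four carbons and one oxygen. It is joined to N9 through the ring carbon next to the ring oxygen. In both members, then, the changed group sits directly on an atom that loses a bond. Each product is a silyl imidate, with N9 still holding its difluoromethyl or 2-furyl group.

Electronic energy and the gas phase hold for every barrier here; either member's barrier starts from the reactant at its lowest located minimum; the geometries come from B3LYP-D3(BJ)/def2-SVP for both levels; a gap is called only where it is larger than 1.0 kcal/mol.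

For the difluoromethyl member the barrier at M06-2X/def2-TZVP is 17.9 kcal/mol, for the 2-furyl member it is 18.4 kcal/mol; at 0.5 kcal/mol apart the two are too close to call.

The difluoromethyl member's barrier stands at 16.2 kcal/mol and the 2-furyl member's at 17.7 kcal/mol at ωB97M-V/def2-TZVP: the two lie 1.5 kcal/mol apart, and the difluoromethyl member has the lower barrier.

With the change of level the difluoromethyl member's barrier moves by -1.7 kcal/mol and the 2-furyl member's by -0.7 kcal/mol; taken as the 2-furyl member's barrier less the difluoromethyl member's, the gap is +0.5 kcal/mol at M06-2X/def2-TZVP and +1.5 kcal/mol at ωB97M-V/def2-TZVP, a move of 1.0 kcal/mol.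

Taking the counted pairs of the class together, 244 pairs of 171 reactions, a single barrier moves by a median of 1.3 kcal/mol, the gap of a pair by a median of 0.3 kcal/mol, signs left aside; eight of ten gaps keep within 0.7 kcal/mol; 154 of the pairs have a gap that is called at M06-2X/def2-TZVP: at ωB97M-V/def2-TZVP the order is kept in 135 of these, turned round in none and too close to call in 19; this pair is among those counted.

When a further pair of the class is taken up, the gap at M06-2X/def2-TZVP stands for the gap at ωB97M-V/def2-TZVP, give or take 0.7 kcal/mol in eight cases of ten; against a gap's 0.3 kcal/mol, a barrier's own median move is 1.3 kcal/mol: twice as much or more; none of these numbers says how accurate either level is.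

With 1.0 kcal/mol, the move of this pair's gap lies beyond the 0.7 kcal/mol that eight of ten keep; the order of the two is too close to call at M06-2X/def2-TZVP and called at ωB97M-V/def2-TZVP, with the difluoromethyl member the lower.

How often such an estimate holds was counted on some computed cases of the class; for further cases it may hold less often.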